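Which bonds are made and broken in the step `COC(=O)CC[CH:8]=[O+:2][BH3-:7]>>COC(=O)CC[CH2:8][O:2][BH2:7]`, and what does each reacting atom bear on either side of the arrow? As drawn, from left to right, this step is a hydride shift from boron to carbon in the Lewis adduct of a borane and a carbonyl compound.

H7-C8 has to be made and B7-H7 has to be broken, and in the same step C8-O2 drops to a single bond. The reactant is a single molecule, neutral overall, with two formal charges: plus on O2 and minus on B7. B7 carries three hydrogens, the named H7 and two unlabelled ones, and its fourth bond goes to O2. O2 is doubly bonded to C8, the aldehyde carbon. C8 bears one hydrogen of its own and the end of a carbon chain. That chain holds two methylene groups and ends in a methyl ester group, whose carbonyl carbon carries a carbonyl oxygen and a methoxy oxygen. None of these chain and ester atoms bears a label, and none of their bonds stands among the changes. Neither structure contains a ring as drawn.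

The reacting atoms lie in a line of connection in the reactant: H7 on B7, B7 on O2, O2 on C8. The new bond joins the two ends of that line. Of the three hydrogens on B7, H7 is the one that takes part; the two unlabelled ones stay on boron.

What is new in the product is a methylene carbon at C8, bearing H7 and its original hydrogen, and the absence of formal charges: O2 has two single bonds, to C8 and to B7, and B7 has three, to O2 and to its two remaining hydrogens.

B3LYP-D3(BJ)/def2-SVP, gas phase, for energies, geometries and harmonic frequencies alike; in this class one molecule passes through the saddle point, and both barriers count from the reactant at its lowest located minimum. Zero-point energy is what a molecule's vibrations keep at absolute zero; a barrier takes in its change from starting point to saddle point. 18.4 kcal/mol in electronic energy, 17.1 kcal/mol with zero-point energy: a correction of -1.3 kcal/mol. 177 reactions counted for the class: a median correction of -0.9 kcal/mol, four in five between -1.2 kcal/mol and -0.7 kcal/mol. Among these reactions a correction of -0.9 kcal/mol brought the electronic barrier to the one with zero-point energy, within a margin of 0.3 kcal/mol, in at least four cases in five. 18.4 kcal/mol less 0.9 kcal/mol leaves 17.5 kcal/mol; computed: 17.1 kcal/mol; the gap, 0.4 kcal/mol, lies outside the margin.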